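Groups on the reacting atoms first, straight from the drawing: `CC[C:9]([CH:7]=[CH2:6])=[CH2:3].C[C:4](C)=[CH:1][N+](=O)[O-]>>CC[C:9]1=[CH:7][CH2:6][C:4](C)(C)[C@H:1]([N+](=O)[O-])[CH2:3]1`. On the left, C9 carries the ethyl group and C3 is the methylene end bonded to it. C6 is the other methylene end, bonded to C7. On the second molecule, C4 carries two methyl groups and C1 carries the nitro group.

The step drawn here, read from left to right, is a Diels-Alder reaction.

C6-C4 forms and C3-C1 forms, and the product holds a six-membered ring. C7-C9 rises to a double bond. C6-C7 drops to a single bond, C9-C3 drops to a single bond and C4-C1 drops to a single bond.

The forecaster reasoned that the nitro group should make the polarized bond formation easier. The forecaster expected the two methyl groups on C4 to push the barrier up for the incoming C6. The forecaster guessed a barrier somewhat above that of a plain activated case. The forecaster expected a downhill step from trading two pi bonds for two sigma bonds. The forecaster reasoned that the quaternary carbon beside the nitro-bearing stereocenter should erode part of that.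

The path runs through an endo transition state, with the reacting atoms in a ring of six. Now the height of the climb. The setting, unless another is named: electronic energy, ωB97M-V/def2-TZVP//B3LYP-D3(BJ)/def2-SVP, the gas phase, with a barrier measured from the separated molecules. The calculation finds a barrier of 20.9 kcal/mol at ωB97M-V/def2-TZVP//B3LYP-D3(BJ)/def2-SVP in the gas phase, in electronic energy, above the separated molecules. The blind forecast of 22.0 kcal/mol for the barrier in electronic energy above the separated molecules at ωB97M-V/def2-TZVP//B3LYP-D3(BJ)/def2-SVP in the gas phase proved 1.1 kcal/mol too high, which counts as a hit.

Next, the kinds of energy. With the zero-point term comes a barrier of 22.6 kcal/mol at ωB97M-V/def2-TZVP//B3LYP-D3(BJ)/def2-SVP in the gas phase, in electronic energy with zero-point energy, above the separated molecules. Enthalpy brings a barrier of 21.8 kcal/mol at ωB97M-V/def2-TZVP//B3LYP-D3(BJ)/def2-SVP in the gas phase, in enthalpy, above the separated molecules. Free energy brings a barrier of 36.2 kcal/mol at ωB97M-V/def2-TZVP//B3LYP-D3(BJ)/def2-SVP in the gas phase, in free energy (harmonic, 1 atm), above the separated molecules.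

Grimme's treatment of low modes places each vibration's entropy between that of a harmonic oscillator and that of a free rotor, closer to the rotor the softer the vibration, with zero-point energy and enthalpy left harmonic. That treatment yields a barrier of 36.8 kcal/mol at ωB97M-V/def2-TZVP//B3LYP-D3(BJ)/def2-SVP in the gas phase, in free energy (low modes after Grimme, 1 atm), above the separated molecules. A change of standard state brings a barrier of 34.3 kcal/mol at ωB97M-V/def2-TZVP//B3LYP-D3(BJ)/def2-SVP in the gas phase, in free energy (harmonic, 1 M), above the separated molecules. Grimme's low modes on that standard state come to a barrier of 34.9 kcal/mol at ωB97M-V/def2-TZVP//B3LYP-D3(BJ)/def2-SVP in the gas phase, in free energy (low modes after Grimme, 1 M), above the separated molecules.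

The other starting point is the complex. Here the climb comes out as a barrier of 23.9 kcal/mol at ωB97M-V/def2-TZVP//B3LYP-D3(BJ)/def2-SVP in the gas phase, in electronic energy, above the complex of the two partners. The same zero carries a barrier of 28.7 kcal/mol at ωB97M-V/def2-TZVP//B3LYP-D3(BJ)/def2-SVP in the gas phase, in free energy (harmonic, 1 M), above the complex of the two partners. Counted from the complex of the two partners the barrier in electronic energy at B3LYP-D3(BJ)/def2-SVP in the gas phase is 4.9 kcal/mol higher than counted from the separated molecules. The depth of the complex is no sharp number here: in a double-zeta basis close partners borrow each other's basis functions, and that lowers both the complex and the transition state by a few kcal/mol against the separated molecules.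

Now the end of the path. The step has a -49.1 kcal/mol reaction energy at ωB97M-V/def2-TZVP//B3LYP-D3(BJ)/def2-SVP in the gas phase, in electronic energy, between the separate, relaxed molecules of the two sides. The path closes with a -41.1 kcal/mol reaction energy at ωB97M-V/def2-TZVP//B3LYP-D3(BJ)/def2-SVP in the gas phase, in electronic energy, between the minima at the two ends of the path. The geometry level shows a -37.2 kcal/mol reaction energy at B3LYP-D3(BJ)/def2-SVP in the gas phase, in electronic energy, between the minima at the two ends of the path. The blind forecast of -35.0 kcal/mol for the reaction energy in electronic energy between the separate, relaxed molecules of the two sides at ωB97M-V/def2-TZVP//B3LYP-D3(BJ)/def2-SVP in the gas phase proved 14.1 kcal/mol too high.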